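`C[C:9]#[N+:4][N-:8][C:1](c1ccncc1)=[CH2:2]`

A methyl group sits on C9, and a pyridine ring sits on C1, next to the methylene end C2, in the reaction `C[C:9]#[N+:4][N-:8][C:1](c1ccncc1)=[CH2:2]>>C[C:9]1=[N:4][N:8]=[C:1](c2ccncc2)[CH2:2]1`. As drawn, N4 carries the formal positive charge and N8 the formal negative charge, and these two nitrogens link C9 to C1. The step drawn here, read from left to right, is a 1,5-electrocyclisation of an N-vinyl nitrile imine. C9 and C2 are the ends of a chain of five atoms, so the new bond C9-C2 closes a five-membered ring. C1-C2 drops to a single bond and N8-C1 rises to a double bond, while C9-N4, a triple bond in the reactant, is drawn as a double bond in the product. N8-N4 is drawn single on both sides.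

These drawings leave several questions open. How far apart are C9 and C2 at the saddle point, how far have the other bonds moved, and does either carbon take up charge? For the answers, the charges are IAO charges and the bond orders are of Wiberg's kind, in the IAO basis, at B3LYP-D3(BJ)/def2-SVP. The transition state has a single imaginary frequency of 468i cm-1. Its geometry shows a C9-C2 distance of 2.40 Å at the transition state, and the ring in the product has a C9-C2 distance of 1.50 Å at the product end of the path. The saddle point shows a bond order of 0.32 for C9-C2 at the transition state. C9-C2 has covered 26% of the way to its product bond order. On the carbon side of the chain, the same structure shows a bond order of 1.51 for C1-C2 and a bond order of 1.30 for N8-C1. What happens along the nitrogen part of the chain? The transition state has a bond order of 1.34 for N8-N4 and a bond order of 2.06 for C9-N4. The path starts from C9 with a charge of 0.03 e at the reactant end of the path and C2 with a charge of -0.37 e. The saddle point then has C9 with a charge of 0.08 e at the transition state and C2 with a charge of -0.38 e. The saddle point is early, and along the path the bonds change in one stage.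

How high is the climb to this structure, and where does the step end? Unless something else is named, an energy here is a free energy (low modes after Grimme, 1 atm) at ωB97M-V/def2-TZVP on geometries from B3LYP-D3(BJ)/def2-SVP in the gas phase, and a barrier is counted from the reactant at its lowest located minimum. The ring closure has a 15.0 kcal/mol barrier in free energy (low modes after Grimme, 1 atm) above the reactant at its lowest located minimum at ωB97M-V/def2-TZVP//B3LYP-D3(BJ)/def2-SVP in the gas phase. The step ends at a reaction energy of -47.9 kcal/mol in free energy (low modes after Grimme, 1 atm) between the separate, relaxed molecules of the two sides at ωB97M-V/def2-TZVP//B3LYP-D3(BJ)/def2-SVP in the gas phase.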